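Start at the reactant end of the path, with the two molecules as drawn, and read the reaction off the scheme: `C/[N+:5]([CH2-:2])=[CH:6]/[C:1](C)=O.c1coc([C:4]#[CH:7])c1>>C[N:5]1[CH2:2][CH:7]=[C:4](c2ccco2)[C@@H:6]1[C:1](C)=O`. As drawn, from left to right, this step is a 1,3-dipolar cycloaddition of an azomethine ylide to an alkyne.

The ylide is `C/[N+:5]([CH2-:2])=[CH:6]/[C:1](C)=O`. N5 carries the formal plus charge and three groups: a methyl group, the methylene end C2, which carries the formal minus charge, and C6, to which it is double-bonded. C6 holds one hydrogen and the acetyl group, joined through its carbonyl carbon C1. The alkyne is `c1coc([C:4]#[CH:7])c1`. C7 is the terminal carbon with its hydrogen, and C4 carries the furan ring.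

The product, `C[C:1](=O)[C@H:6]1[C:4](c2ccco2)=[CH:7][CH2:2][N:5]1C`, holds a five-membered ring. Reading round that ring from the nitrogen gives N5, C2, C7, C4 and C6. Two bonds form: C2-C7 joins the methylene end to the terminal alkyne carbon, and C6-C4 joins the carbon bearing the acetyl group to the carbon bearing the furan ring. C4-C7, a triple bond in the alkyne, is drawn as a double bond in the ring, and N5-C6, a double bond in the ylide, is drawn as a single bond. The drawn product has no formal charges on N5 and C2, and N5 is a neutral ring nitrogen with its methyl group.

What a chemist wants from the path is plain: the place and height of the barrier, and the order in which the two new bonds change.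

Where does the transition state lie? The transition state comes at 25% of the stretch of the path in which the bonds change. Unless something else is named, barriers are counted from the complex of the two partners and given in electronic energy, in the gas phase, at B3LYP-D3(BJ)/def2-SVP. Bond orders are Wiberg bond orders in the IAO basis.

Look at C6-C4 and C2-C7 at that place. Once 25% of the stretch of the path in which the bonds change lies behind, the electronic energy at B3LYP-D3(BJ)/def2-SVP in the gas phase has come to 7.1 kcal/mol above the complex of the two partners; C6-C4 measures 2.69 Å (bond order 0.14), C2-C7 measures 2.25 Å (0.30). In the calculation the climb to the transition state comes out as a barrier that comes to 7.1 kcal/mol in electronic energy above the complex of the two partners at B3LYP-D3(BJ)/def2-SVP in the gas phase. Beside it stands a barrier that comes to 9.3 kcal/mol in electronic energy above the complex of the two partners at ωB97M-V/def2-TZVP//B3LYP-D3(BJ)/def2-SVP in the gas phase.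

How far have the two forming bonds come at that point? At the transition state the two forming bonds stand, on average, at 21% of their change in bond order; under 40% counts as early and over 60% as late, so it is early; the per cent of the stretch measures something else, the place on the way.

Do the two bonds change together or one after the other? Along the path C2-C7 changes before C6-C4. C2-C7 reaches half of its change at 37% of the stretch of the path in which the bonds change, and C6-C4 reaches half of its change at 67% of that stretch. The path runs in one stage.

Now look again at C6-C4 and C2-C7. Once 99% of the stretch of the path in which the bonds change lies behind, the electronic energy at B3LYP-D3(BJ)/def2-SVP in the gas phase has come to 45.1 kcal/mol below the complex of the two partners; C6-C4 measures 1.66 Å (bond order 0.87), C2-C7 measures 1.53 Å (1.00). From the point at 99% of that stretch the energy has 12.2 kcal/mol yet to fall to the minimum at the product end of the path. Over the whole path the calculation gives a reaction energy that comes to -57.3 kcal/mol in electronic energy between the minima at the two ends of the path at B3LYP-D3(BJ)/def2-SVP in the gas phase.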